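Let us put the 3-chlorophenyl member on the board: `Clc1cccc([N:8]=[N+:6]=[N-:5])c1.c1coc([C:3]#[CH:7])c1>>Clc1cccc(-[n:8]2[n:6][n:5][cH:7][c:3]2-c2ccco2)c1`. The alkyne `[CH:7]#[C:3]c1ccco1` carries its furan ring on C3 and a hydrogen on C7. The azide `[N-:5]=[N+:6]=[N:8]c1cccc(Cl)c1` has its aryl ring on N8. In the other member, `CS(=O)(=O)[N:8]=[N+:6]=[N-:5]` meets that same alkyne, with a methylsulfonyl group on N8. We change one group, then, and it stands directly on an atom that gains a bond. Two bonds form in each member, N8-C3 and N5-C7, and the furan ring stays on C3 throughout.

What should the swap do? The forecaster reasoned that the furan ring would donate into the triple bond through its oxygen. It reasoned that the alkyne's filled orbital would meet the azide's empty orbital. The forecaster argued that a sulfonyl group on N8 would pull that empty orbital down sharply, and that the gap to the filled orbital would shrink. The 3-chlorophenyl group was thought to be only a mild acceptor, and that azide would stay a fairly ordinary dipole. The forecaster concluded that the methylsulfonyl member would have the clearly lower barrier, and it expected a definite gap between the two.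

What follows is electronic energy at ωB97M-V/def2-TZVP on geometries from B3LYP-D3(BJ)/def2-SVP in the gas phase, with each barrier counted from the separated molecules, wherever nothing else is named. The blind forecast that the methylsulfonyl member would have the lower barrier does not hold: the barrier in electronic energy above the separated molecules at ωB97M-V/def2-TZVP//B3LYP-D3(BJ)/def2-SVP in the gas phase for the 3-chlorophenyl member, 18.4 kcal/mol, is lower than that for the methylsulfonyl member, 19.5 kcal/mol. As to the size of the gap, the blind forecast of 3.0 kcal/mol for the gap by which the methylsulfonyl member would lie below the other, both barriers taken in electronic energy above the separated molecules at ωB97M-V/def2-TZVP//B3LYP-D3(BJ)/def2-SVP in the gas phase, came out 4.1 kcal/mol too large. On the board we note that the barrier in electronic energy above the separated molecules at ωB97M-V/def2-TZVP//B3LYP-D3(BJ)/def2-SVP in the gas phase of the 3-chlorophenyl member lies 1.1 kcal/mol below that of the methylsulfonyl member.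

Now we look at the two saddle points. By bond order is meant the Wiberg bond order in the IAO basis, by charge the IAO charge, at B3LYP-D3(BJ)/def2-SVP. We take the two new bonds on each structure in turn, beginning at the atom that carries the change. N8-C3 at the transition state of the methylsulfonyl member, 2.32 Å, is longer than N5-C7, 2.05 Å, and N8-C3 at the transition state of the 3-chlorophenyl member, 2.33 Å, is longer than N5-C7, 2.05 Å. Where along the path do the two saddle points stand? In the calculation, the transition state is early in both members. Across the pair, the two members are about the same in the N8-C3 distance, the N5-C7 distance, the charge on N5, the charge on C3 and the charge on C7, all at the transition state. The contrast sits on N8 itself, where the charge on N8 at the transition state of the 3-chlorophenyl member, -0.19 e, is more positive than that at the transition state of the methylsulfonyl member, -0.48 e.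

Then we go on to the end of the step, the triazoles `Clc1cccc(-n2nncc2-c2ccco2)c1` and `CS(=O)(=O)n1nncc1-c1ccco1`. Here the calculation has it that the reaction energy in electronic energy between the separate, relaxed molecules of the two sides at ωB97M-V/def2-TZVP//B3LYP-D3(BJ)/def2-SVP in the gas phase for the 3-chlorophenyl member, -71.0 kcal/mol, is lower than that for the methylsulfonyl member, -64.6 kcal/mol. Beside the opening pair of barriers we add a second pair: the barrier in electronic energy above the separated molecules at B3LYP-D3(BJ)/def2-SVP in the gas phase for the methylsulfonyl member, 11.9 kcal/mol, and that for the 3-chlorophenyl member, 11.7 kcal/mol, are about the same.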